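Let us start with what is on the board: `C/[CH:9]=[CH:6]\[CH:3]=[CH2:5].FC(F)[CH:8]=[O:1]>>C[C@@H:9]1[CH:6]=[CH:3][CH2:5][C@@H:8](C(F)F)[O:1]1`. The diene `C/[CH:9]=[CH:6]\[CH:3]=[CH2:5]` carries a methyl group on C9, and its other end, C5, is a methylene end. The aldehyde `FC(F)[CH:8]=[O:1]` has a difluoromethyl group on C8, the carbonyl carbon. In the second member, the aldehyde `CC(=O)OC[CH:8]=[O:1]` has an acetoxymethyl group on that same carbon. The diene stays as it is, and we change one group. That group sits directly on an atom that gains a bond: C5-C8 forms, C9-O1 forms, and a ring of six atoms closes. As we draw the arrows, C8-O1, C3-C5 and C6-C9 drop to single bonds and C3-C6 rises to a double bond.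

What would we say from these drawings alone? The forecaster reasoned that the barrier would hang on how electron-poor the group makes C8. It expected two fluorines on the carbon next to C8 to pull strongly through one bond and make the carbonyl markedly more electrophilic. It expected a lone ester oxygen behind a methylene to pull with less force. The forecaster concluded that the difluoromethyl member would have the lower barrier by a moderate margin.

Unless something else is named, an energy here is an electronic energy at ωB97M-V/def2-TZVP on geometries from B3LYP-D3(BJ)/def2-SVP in the gas phase and a barrier is counted from the separated molecules. The blind forecast that the difluoromethyl member would have the lower barrier holds: the barrier in electronic energy above the separated molecules at ωB97M-V/def2-TZVP//B3LYP-D3(BJ)/def2-SVP in the gas phase for the difluoromethyl member, 22.2 kcal/mol, is lower than that for the acetoxymethyl member, 26.1 kcal/mol. As for the size of the gap, the blind forecast of 2.5 kcal/mol for the gap by which the difluoromethyl member would lie below the other, both barriers taken in electronic energy above the separated molecules at ωB97M-V/def2-TZVP//B3LYP-D3(BJ)/def2-SVP in the gas phase, came out 1.4 kcal/mol too small, which counts as a hit. Read from one member to the other, the barrier in electronic energy above the separated molecules at ωB97M-V/def2-TZVP//B3LYP-D3(BJ)/def2-SVP in the gas phase of the difluoromethyl member lies 3.9 kcal/mol below that of the acetoxymethyl member.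

Now we draw the two transition states side by side. The reacting atoms form a ring of six atoms in each member, and each is endo. We start at C8, the atom that carries the change, with its new bond to C5. In the calculation, the difluoromethyl member has C5-C8 at 2.05 Å and C9-O1 at 2.13 Å at the transition state of the difluoromethyl member. The acetoxymethyl member has C5-C8 at 2.06 Å and C9-O1 at 2.08 Å at the transition state of the acetoxymethyl member. We also want to know how far each bond has come, and for that one convention goes on the board: bond orders are Wiberg bond orders in the IAO basis, at B3LYP-D3(BJ)/def2-SVP. The two members are about the same in the C5-C8 distance, the mean share of their change in bond order that the two forming bonds have made and the synchronicity, all at the transition state.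

Our attention moves to the other new bond, the one that O1 makes to the methyl-bearing end of the diene. There, C9-O1 at the transition state of the acetoxymethyl member, 2.08 Å, is shorter than that bond at the transition state of the difluoromethyl member, 2.13 Å. How far along the path does each member stand at this point? The transition state is early in both members.

The step ends in `C[C@@H]1C=CC[C@@H](C(F)F)O1` for the difluoromethyl member and in `CC(=O)OC[C@H]1CC=C[C@H](C)O1` for the acetoxymethyl member. Comparing those two ends with their starting molecules, the reaction energy in electronic energy between the separate, relaxed molecules of the two sides at ωB97M-V/def2-TZVP//B3LYP-D3(BJ)/def2-SVP in the gas phase for the difluoromethyl member, -35.5 kcal/mol, is lower than that for the acetoxymethyl member, -30.3 kcal/mol. One pair of barriers remains for the board: the barrier in electronic energy above the separated molecules at B3LYP-D3(BJ)/def2-SVP in the gas phase for the difluoromethyl member, 16.0 kcal/mol, is lower than that for the acetoxymethyl member, 19.6 kcal/mol.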